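How high is the barrier when a cyano group passes from nitrogen to oxygen, and how much does that barrier depend on the kind of calculation?

Start with the drawing, `N#[C:6][N:9](O)[CH:7]=[O:4]>>N#[C:6][O:4]/[CH:7]=[N:9]/O`: in the reactant N9 carries three groups, a cyano group through C6, a hydroxy group, and a formyl group through C7, and C7 bears the double-bonded oxygen O4 and one hydrogen. The steps of one class all share one pattern of changing bonds between the same elements; in this step a carbon-oxygen bond forms, a carbon-nitrogen bond breaks, a carbon-nitrogen single bond becomes a double bond and a carbon-oxygen double bond becomes a single bond; the members are steps that start from one molecule, taken from two public data sets and computed anew. In the steps of one class the same bonds change and the same ones share an atom; the members have at most 10 non-hydrogen atoms.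

The reactant is a formamide, drawn without formal charges, and the cyano carbon C6 bears a triple bond to its own nitrogen. At the saddle point the reacting atoms form a ring of four atoms: C6, N9, C7 and O4. The new bond C6-O4 forms and N9-C6 breaks. N9-C7 rises to a double bond and C7-O4 drops to a single bond. The product, `N#[C:6][O:4]/[CH:7]=[N:9]/O`, is an isomer of the reactant: O4 now links the cyano carbon C6 to C7, and N9 bears the hydroxy group and the double bond to C7.

Counted from the minimum at the reactant end of the path: electronic energies, gas phase, geometries from B3LYP-D3(BJ)/def2-SVP throughout. The barrier of this step: 55.8 kcal/mol at M06-2X/def2-TZVP; 54.7 kcal/mol at ωB97M-V/def2-TZVP; the move, -1.1 kcal/mol. Among the 122 steps of its class computed alike the median move is -2.3 kcal/mol; between -3.6 kcal/mol and -1.6 kcal/mol lie eight of ten: this step lies over the upper end of that span. The barrier at ωB97M-V/def2-TZVP of a next step computed alike is estimated by its barrier at M06-2X/def2-TZVP with the class's median added, give or take 1.3 kcal/mol: of the steps counted, eight of ten or more bear that out. This step itself: 55.8 kcal/mol at M06-2X/def2-TZVP against 54.7 kcal/mol at ωB97M-V/def2-TZVP, 1.1 kcal/mol apart; with the median added 53.5 kcal/mol, 1.2 kcal/mol apart: within the allowance; here the barrier at M06-2X/def2-TZVP taken as it is lies nearer than the sum; the allowance is the longer of the span's two sides from the median, so a step beyond the end nearer the median can still lie within the allowance. This step is one of the 122 steps counted.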